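Both channels share their reactants, `[CH2:7]=[CH2:9]` and `C[CH2:4][CH2:2]N`, and both share the list of bonds that change. The amine carries H2 on C2, the carbon that bears the amino group, and H4 on the neighbouring C4, the carbon that bears the methyl group. Both hydrogens are handed to the two carbons of the alkene. C2-H2 breaks and C4-H4 breaks, while C9-H2 forms and C7-H4 forms. Between the two donor carbons, C2-C4 rises to a double bond; between the two acceptor carbons, C9-C7 drops to a single bond. The six reacting atoms, C2, H2, C9, C7, H4 and C4, form a ring at the transition state of each channel. One product is `CC` in both cases.

The fork lies in the second product alone. Channel 1 gives `C/C=C/N`, in which the methyl and amino groups stand on opposite sides of the new double bond, and channel 2 gives `C/C=C\N`, in which they stand on the same side. The whole reaction of channel 1 is written `[CH2:7]=[CH2:9].C[CH2:4][CH2:2]N>>[CH3:9][CH3:7].C/[CH:4]=[CH:2]/N`. Three questions are open. How are the two hydrogen transfers balanced within each ring? How high is each barrier? Does the geometry of the new double bond show in the reaction energy?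

The geometry of the ring comes before the energies. For channel 1 the calculation gives lengths of 1.35 Å for C9-H2 and 1.41 Å for C7-H4 and 1.39 Å for C2-H2 and 1.33 Å for C4-H4 at the transition state of channel 1. For channel 2 it gives lengths of 1.30 Å for C9-H2 and 1.52 Å for C7-H4 and 1.46 Å for C2-H2 and 1.27 Å for C4-H4 at the transition state of channel 2. Lengths alone do not tell what share of its change a bond has made, and a second measure is needed for that: the bond orders are of Wiberg's kind, in the IAO basis, at B3LYP-D3(BJ)/def2-SVP on the data set's geometries. By this measure, on average the four forming and breaking bonds stand at 49% of their change in bond order at the transition state of channel 1, and the calculation adds a synchronicity of 0.96 at the transition state of channel 1. In the other ring, on average the four forming and breaking bonds stand at 48% of their change in bond order at the transition state of channel 2, with a synchronicity of 0.86 at the transition state of channel 2. On where the saddle points stand between the two sides, the calculation finds that the transition state is central in both channels.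

For the heights a convention is required: energies are given in electronic energy at B3LYP-D3/TZVP in the gas phase, unless something else is named, and a barrier is counted from the separate reactants, each as the data set optimised it on its own. The energies are the RGD1 data set's own, at B3LYP-D3/TZVP; the set assigned each saddle point to its reaction with a trained classifier and reports no path followed from any of them at a DFT level; bond orders and charges are ours, at B3LYP-D3(BJ)/def2-SVP on the data set's geometries. The calculation finds that the barrier in electronic energy at B3LYP-D3/TZVP in the gas phase (above the separate reactants, each as the data set optimised it on its own) on channel 1, 45.2 kcal/mol, and that on channel 2, 44.4 kcal/mol, are about the same. On the gap between them, the barrier in electronic energy at B3LYP-D3/TZVP in the gas phase (above the separate reactants, each as the data set optimised it on its own) of channel 2 and that of channel 1 lie 0.8 kcal/mol apart, which counts as about the same. The verdict of the calculation is that channel 2 and channel 1 lie too close to name a winner. For the products, the calculation finds that the reaction energy in electronic energy at B3LYP-D3/TZVP in the gas phase (between the molecules of the two sides, each as the data set optimised it on its own) on channel 1, -9.6 kcal/mol, and that on channel 2, -10.0 kcal/mol, are about the same.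

What then sets the two transition states apart? The question can be put bond by bond, with the same bond taken in both rings. For the hydrogen leaving the carbon with the amino group, C2-H2 at the transition state of channel 2, 1.46 Å, is longer than that bond at the transition state of channel 1, 1.39 Å, and on the acceptor side of that same hydrogen, C9-H2 at the transition state of channel 1, 1.35 Å, is longer than that bond at the transition state of channel 2, 1.30 Å. For the hydrogen leaving the carbon with the methyl group, C4-H4 at the transition state of channel 2, 1.27 Å, is shorter than that bond at the transition state of channel 1, 1.33 Å, and for its new bond, C7-H4 at the transition state of channel 2, 1.52 Å, is longer than that bond at the transition state of channel 1, 1.41 Å. How evenly is the change spread over the ring? According to the calculation, the synchronicity at the transition state of channel 2, 0.86, is smaller than that at the transition state of channel 1, 0.96, while the mean share of their change in bond order that the four forming and breaking bonds have made at the transition state of channel 1, 49%, and that at the transition state of channel 2, 48%, are about the same. Which bonds of channel 2 carry that unevenness? Of the two breaking bonds, C2-H2 is further along than C4-H4 at the transition state of channel 2. Of the two forming bonds, at the transition state of channel 2, C7-H4 is less advanced than C9-H2, and between the two hydrogens, at the transition state of channel 2, C4-H4 is less advanced than C9-H2.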